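`C[CH2:9][OH:8].FC(F)[C:2](c1ccncc1)=[O:3]>>C[CH:9]=[O:8].FC(F)[C@H:2](c1ccncc1)[OH:3]`

`C[CH2:9][OH:8].COc1ccccc1[C:2](C(F)F)=[O:3]>>C[CH:9]=[O:8].COc1ccccc1[C@H:2](C(F)F)[OH:3]`

The two reactions drawn here belong to one class: read from left to right, each is an uncatalysed transfer of two hydrogens from an alcohol to a carbonyl group.

The single change between the two structures is the aromatic group on C2: the 4-pyridyl member carries a 4-pyridyl group there, and the 2-methoxyphenyl member carries a 2-methoxyphenyl group. This group is bonded directly to C2, the carbonyl carbon and an atom at which a new bond to hydrogen forms. In the 4-pyridyl group, the ring nitrogen stands opposite the ring carbon of attachment. In the 2-methoxyphenyl group, the methoxy group stands on the ring atom next to the ring carbon of attachment. Each of the two rings has six atoms, and no bond of either ring forms or breaks. The hydrogen source in both members is ethanol, in which C9 bears a methyl group, H9 and O8, and O8 bears H8. Its partner in each member is a ketone, in which C2 is double-bonded to O3 and bears a difluoromethyl group beside the aromatic group. In both members, the H9-C9 bond breaks and the H9-C2 bond forms. The O8-H8 bond breaks and the H8-O3 bond forms. C9-O8 rises to a double bond, and C2-O3 drops to a single bond. The products are acetaldehyde and a secondary alcohol, in which C2 bears the former H9, O3, the difluoromethyl group and the aromatic group, drawn with one configuration.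

Both media use one set of geometries, optimised in the gas phase; both members' barriers are counted from the separated molecules; a gap is called only where it is larger than 1.0 kcal/mol; all barriers here are electronic energies from one level, B3LYP-D3(BJ)/def2-SVP. In the gas phase, the 4-pyridyl member has a barrier of 16.9 kcal/mol and the 2-methoxyphenyl member one of 15.9 kcal/mol, a gap of 1.0 kcal/mol: too close to call. In a conductor-like polarizable continuum model of acetonitrile the calculation gives 18.3 kcal/mol for the 4-pyridyl member and 19.7 kcal/mol for the 2-methoxyphenyl member: the two lie 1.4 kcal/mol apart, and the 4-pyridyl member has the lower barrier. The 4-pyridyl member's barrier moves by +1.4 kcal/mol from the gas phase to the conductor-like model of acetonitrile, the 2-methoxyphenyl member's by +3.8 kcal/mol; the gap, the 2-methoxyphenyl member's barrier less the 4-pyridyl member's, goes from -1.0 kcal/mol to +1.4 kcal/mol: a move of 2.4 kcal/mol. Among 251 counted pairs that 227 reactions of the class form, a barrier's move has a median size of 2.4 kcal/mol, a gap's move one of 0.4 kcal/mol, and eight of ten gaps move by no more than 0.9 kcal/mol; where the gap is called in the gas phase, in 135 pairs, the order holds in the conductor-like model of acetonitrile in 110, turns in none and is too close to call in 25; the count takes in this pair too. With a further pair of the class in view, the gap in the conductor-like model of acetonitrile is estimated as the gap in the gas phase, plus or minus 0.9 kcal/mol in eight cases of ten; a barrier by itself moves by 2.4 kcal/mol in the median, at least twice as far as a gap (0.4 kcal/mol); these numbers are on the change of medium alone, not on how true the continuum model is. This pair's gap moves by 2.4 kcal/mol, beyond the allowance of 0.9 kcal/mol; in the gas phase the two are too close to call; in the conductor-like model of acetonitrile the 4-pyridyl member has the lower barrier.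

How often such an estimate holds was counted on some computed cases of the class; for further cases it may hold less often.

The gas-phase barriers are better taken from ωB97M-V/def2-TZVP, which on the same geometries gives 25.9 kcal/mol for the 4-pyridyl member and 24.6 kcal/mol for the 2-methoxyphenyl member.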